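Start with what the drawing can settle. The reaction is `Cl[C:4]([CH:5]=[C:2]=[O:9])=[O:3].C[Si](C)(C)[C:7]#[CH:10]>>C[Si](C)(C)[c:7]1[o:3][c:4](Cl)[cH:5][c:2](=[O:9])[cH:10]1`. The partner `[O:9]=[C:2]=[CH:5][C:4](=[O:3])Cl` is common to both members, and the alkyne is what changes: `[CH:10]#[C:7][Si](C)(C)C` carries a trimethylsilyl group on C7, and `[CH:10]#[C:7]C(F)(F)F` carries a trifluoromethyl group on the same carbon. The products, `C[Si](C)(C)[c:7]1[cH:10][c:2](=[O:9])[cH:5][c:4](Cl)[o:3]1` and `[O:9]=[c:2]1[cH:5][c:4](Cl)[o:3][c:7](C(F)(F)F)[cH:10]1`, each hold a six-membered ring. Two bonds form, O3-C7 and C2-C10. The varied group stands on an atom that gains a bond, with C10 as its neighbour at the other end of the triple bond.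

What could be said before any energy exists? The forecaster reasoned that the ketene partner would be strongly electron-poor and would want a nucleophilic alkyne. It reasoned that the trifluoromethyl group would pull density out of the triple bond and make the alkyne a poorer nucleophile. The forecaster expected the trimethylsilyl group to release density into the triple bond. It concluded that the trimethylsilyl member would have the lower barrier. It also guessed how wide the gap would be.

Now the barriers. The level is ωB97M-V/def2-TZVP//B3LYP-D3(BJ)/def2-SVP in the gas phase and the energies are given in electronic energy, unless something else is named; a barrier is counted from the separated molecules. The blind forecast that the trimethylsilyl member would have the lower barrier holds: the barrier in electronic energy above the separated molecules at ωB97M-V/def2-TZVP//B3LYP-D3(BJ)/def2-SVP in the gas phase for the trifluoromethyl member, 26.4 kcal/mol, is higher than that for the trimethylsilyl member, 20.4 kcal/mol. From one member to the other, the barrier in electronic energy above the separated molecules at ωB97M-V/def2-TZVP//B3LYP-D3(BJ)/def2-SVP in the gas phase of the trifluoromethyl member lies 6.0 kcal/mol above that of the trimethylsilyl member. On the size of that gap, the blind forecast of 5.0 kcal/mol for the gap by which the trimethylsilyl member would lie below the other, both barriers taken in electronic energy above the separated molecules at ωB97M-V/def2-TZVP//B3LYP-D3(BJ)/def2-SVP in the gas phase, came out 1.0 kcal/mol too small, which counts as a hit.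

A barrier is one number per member, and it leaves open what happens to each bond at the transition state. What has to be known next is how far each forming bond has come. By bond order is meant the Wiberg bond order in the IAO basis, at B3LYP-D3(BJ)/def2-SVP. The varied group stands on C7. The bond to ask about now is O3-C7: how far has it come in each member? The share of its change in bond order that O3-C7 has made at the transition state of the trimethylsilyl member, 9%, is smaller than that at the transition state of the trifluoromethyl member, 19%. Then the other new bond, C2-C10, which starts from the neighbour of C7: how far has that one come? The share of its change in bond order that C2-C10 has made at the transition state of the trifluoromethyl member, 31%, is smaller than that at the transition state of the trimethylsilyl member, 45%. Within the trimethylsilyl member, which of the two has travelled the greater distance? C2-C10 is further along than O3-C7 at the transition state of the trimethylsilyl member. How evenly do the two bonds change in each member? The synchronicity at the transition state of the trifluoromethyl member, 0.75, is larger than that at the transition state of the trimethylsilyl member, 0.33.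

Has one member simply come further overall? The mean share of their change in bond order that the two forming bonds have made at the transition state of the trimethylsilyl member, 27%, and that at the transition state of the trifluoromethyl member, 25%, are about the same. On the place of the saddle point along the path, the transition state is early in both members. Where does each step end once the ring is closed? The reaction energy in electronic energy between the separate, relaxed molecules of the two sides at ωB97M-V/def2-TZVP//B3LYP-D3(BJ)/def2-SVP in the gas phase for the trifluoromethyl member, -48.4 kcal/mol, is lower than that for the trimethylsilyl member, -39.3 kcal/mol.

Does the barrier go along with how far one forming bond has come at the transition state?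

In this pair the lower barrier in electronic energy above the separated molecules at ωB97M-V/def2-TZVP//B3LYP-D3(BJ)/def2-SVP in the gas phase goes with the larger share of its change in bond order that C2-C10 has made at the transition state.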